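`C[C:7](=[O:6])[C@H:4](C(F)F)[SiH3:5]>>C/[C:7]([O:6][SiH3:5])=[CH:4]\C(F)F`

`C[C:7](=[O:6])[C@@H:4](c1ccncc1)[SiH3:5]>>C/[C:7]([O:6][SiH3:5])=[CH:4]\c1ccncc1`

Read from left to right, both reactions drawn here are of one class: each is a 1,3-shift of a silyl group from carbon to oxygen.

The single change between the two structures is the group on C4: a difluoromethyl group in the difluoromethyl member, a 4-pyridyl group in the 4-pyridyl member. The difluoromethyl group is one carbon bearing two fluorines and a hydrogen. The 4-pyridyl group is a pyridine ring, attached through the ring carbon opposite its nitrogen. Everything else is the same in both reactants. Each is a methyl ketone: C7 carries the methyl group, is double-bonded to O6 and is joined to C4. Besides the changed group, C4 carries one hydrogen and the silyl group, whose silicon is Si5. In both reactions Si5-O6 forms and Si5-C4 breaks. In the same step, C7-O6 drops to a single bond and C4-C7 rises to a double bond. The changed group therefore sits directly on a reacting atom, the carbon that gives up the silyl group; it is bonded to neither Si5 nor O6. The products are the two silyl enol ethers, with the silyl group on O6. C7 keeps its methyl group, and C4 keeps its hydrogen and the changed group.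

The numbers compared are electronic energies at B3LYP-D3(BJ)/def2-SVP; each structure is the one optimised in the gas phase, with the solvent model added by a single-point calculation; a barrier means, for both members, the height above the reactant at its lowest located minimum; no lower barrier is named where the two lie within 1.0 kcal/mol.

In the gas phase the calculation gives 29.4 kcal/mol for the difluoromethyl member and 26.4 kcal/mol for the 4-pyridyl member; the 4-pyridyl member's is the lower by 3.0 kcal/mol.

The barriers in a conductor-like polarizable continuum model of acetonitrile are 29.9 kcal/mol for the difluoromethyl member and 26.1 kcal/mol for the 4-pyridyl member; the gap is 3.8 kcal/mol, and the lower barrier is the 4-pyridyl member's.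

From the gas phase to the conductor-like model of acetonitrile the difluoromethyl member's barrier moves by +0.5 kcal/mol and the 4-pyridyl member's by -0.3 kcal/mol; the gap, the 4-pyridyl member's barrier less the difluoromethyl member's, goes from -3.0 kcal/mol to -3.8 kcal/mol: a move of 0.8 kcal/mol.

For the 196 pairs counted in this class, which 185 reactions make up, a gap moves by 0.5 kcal/mol in the median where a barrier moves by 0.8 kcal/mol (sizes alone), and by 0.9 kcal/mol or less in eight pairs of ten; 127 of the pairs have a gap that is called in the gas phase: in the conductor-like model of acetonitrile the order is kept in 114 of these, turned round in none and too close to call in 13; the count takes in this pair too.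

If a further pair of this class is in question, carry the gap over from the gas phase to the conductor-like model of acetonitrile unchanged and allow 0.9 kcal/mol, which covers eight cases of ten; the barriers themselves move somewhat further: 0.8 kcal/mol in the median against 0.5 kcal/mol, less than twice as far; none of these numbers says how accurate the continuum model is.

For this pair the gap's move is 0.8 kcal/mol: within the 0.9 kcal/mol that covers eight cases of ten; the 4-pyridyl member has the lower barrier in the gas phase and in the conductor-like model of acetonitrile alike: the order holds.

How often such an estimate holds was counted on some computed cases of the class; for further cases it may hold less often.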